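`[CH3:6][OH:5].CC(C)(c1cccc(F)c1)[CH:2]=[O:7]>>[CH2:6]=[O:5].CC(C)(c1cccc(F)c1)[CH2:2][OH:7]`

`[CH3:6][OH:5].CC(C)(c1ccccn1)[CH:2]=[O:7]>>[CH2:6]=[O:5].CC(C)(c1ccccn1)[CH2:2][OH:7]`

The two reactions shown share their class: either one, taken from left to right as drawn, is an uncatalysed transfer of two hydrogens from an alcohol to a carbonyl group.

Same in both: methanol stands on the left-hand side and formaldehyde on the right-hand side, and the second molecule on each side keeps its carbon skeleton. On the left, that second molecule is an aldehyde, with C2 as its carbonyl carbon and O7 as its carbonyl oxygen. On the right, it is a primary alcohol. The bond changes are also shared. H6-C2 and H5-O7 form, so these two are new on the right. H6-C6 and O5-H5 break, so these two are gone. C6-O5 rises to a double bond, and C2-O7 drops to a single bond.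

The one changed group is the ring: a 3-fluorophenyl ring in the 3-fluorophenyl member, a 2-pyridyl ring in the 2-pyridyl member. On both sides of each reaction, it stands on the quaternary carbon bonded to C2. That puts the ring further off, with one atom between it and C2, and none of its own atoms has a bond that changes. In the 3-fluorophenyl member, the fluorine sits meta to the ring carbon joined to the quaternary carbon. In the 2-pyridyl member, the ring nitrogen is bonded directly to that ring carbon.

A reaction energy is, for both members, the difference between the separate, relaxed molecules of the two sides, left-hand side subtracted from right-hand side; only the level changes; the reaction energies stay electronic and in the gas phase; the same structures, those optimised at B3LYP-D3(BJ)/def2-SVP, are used at both levels; a difference of 1.0 kcal/mol or less is too close to call; above that, the lower reaction energy is the more negative or less positive one.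

At B3LYP/def2-SVP the reaction energy of the 3-fluorophenyl member is 5.5 kcal/mol and that of the 2-pyridyl member 1.7 kcal/mol: a difference of 3.8 kcal/mol, and the 2-pyridyl member lies lower.

For the reaction energy at B3LYP-D3(BJ)/def2-SVP the calculation returns 4.2 kcal/mol for the 3-fluorophenyl member and 0.4 kcal/mol for the 2-pyridyl member; the difference comes to 3.8 kcal/mol, and the lower value belongs to the 2-pyridyl member.

On paper, the 2-pyridyl member's reaction forwards and the 3-fluorophenyl member's backwards add up to an exchange, whose energy is the 2-pyridyl member's reaction energy less the 3-fluorophenyl member's.

Putting B3LYP-D3(BJ)/def2-SVP in place of B3LYP/def2-SVP shifts the 3-fluorophenyl member's reaction energy by -1.3 kcal/mol and the 2-pyridyl member's by -1.3 kcal/mol: the difference stays at -3.8 kcal/mol, the same to the tenth.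

From 225 reactions of this class 249 pairs were formed and counted: 0.2 kcal/mol is the median size of a difference's change, 0.6 kcal/mol that of a reaction energy's shift; in eight pairs out of ten the change is 0.4 kcal/mol or less; of 162 pairs with a lower member at B3LYP/def2-SVP, that member is still the lower at B3LYP-D3(BJ)/def2-SVP in 152, the other one in none, and the call is too close in 10; this pair was itself counted.

Given a further pair from this class, take the difference at B3LYP-D3(BJ)/def2-SVP to be its value at B3LYP/def2-SVP: within 0.4 kcal/mol of that value eight times out of ten; the ranking is kept in 152 of 162 ranked pairs; one reaction energy alone shifts by 0.6 kcal/mol in the median, at least double the 0.2 kcal/mol of a difference; what is measured is the change of level, not the error of either level.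

In this pair the difference is the same to the tenth at both settings, within the rule's 0.4 kcal/mol; at B3LYP/def2-SVP as at B3LYP-D3(BJ)/def2-SVP, the lower reaction energy belongs to the 2-pyridyl member.

How often such an estimate holds was counted on some computed cases of the class; for further cases it may hold less often.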